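The groups next to the metal come first, and they are read from this palladium alkyl: `[Pd:2](<-[P:6](C(C)(C)C)(C(C)(C)C)C(C)(C)C)([Cl:1])[CH2:3][CH2:4]c1nc2ccccc2cc1/C=N/OC(=O)c1ccc(cc1)O>>[PdH:2]<-1(<-[CH2:3]=[CH:4]1c1nc2ccccc2cc1/C=N/OC(c1ccc(cc1)O)=O)(<-[P:6](C(C)(C)C)(C(C)(C)C)C(C)(C)C)[Cl:1]`. The ligands of Pd2 at the start include tri-tert-butylphosphine and chloride. The remaining group on Pd2 is the alkyl chain, held through C3, with C4 bonded next along it. C4 carries a quinoline ring, joined through the ring carbon beside the ring nitrogen, and the neighbouring ring carbon bears an oxime ester of para-hydroxybenzoic acid. The drawing omits it, but at the start H4 and C4 are already held by Pd2, an agostic contact. The step is the loss of a beta hydrogen from a palladium alkyl to the metal. As drawn, Pd2-H4 forms, and C4-H4 breaks; C4 joins Pd2 as part of the bound alkene. The origin of both energies and geometries is OrbMol v2, which is a neural network potential. At the start C3 stands across Pd2 from P6, at the end the former H4 from Cl1; forms with the ligands rearranged were not examined. This is a single step of the cycle, from a complex treated as already formed. The blind forecast saw the drawing, the kind of step and a note on the starting form, and no number.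

The forecaster began from the agostic contact, reasoning that much of the approach of H4 and C4 to Pd2 had already been paid for. All that remained, it judged, was a short slide of H4 from C4 onto Pd2 while C3 and C4 swung towards a side-on alkene, and it therefore expected a small barrier, far below that of a true bond cleavage from an open alkyl. It took C3 opposite the phosphine for a strained pairing of two strong donors, which ought to loosen the alkyl and help the shift. It pictured the alkene taking the site opposite P6 and the hydride settling opposite chloride, an arrangement it thought well suited to the metal, with the weak donor facing the strong hydride and the electron-accepting alkene facing the phosphine. The quinoline ring on C4, it reasoned, would conjugate with the new double bond, make it electron-poor and hold it well on the metal, stabilising the saddle point and the end form and weakening C4-H4 a little, while the tert-butyl groups crowded the end form at only a minor cost because the alkene could tilt away. Losing the agostic contact while gaining a metal hydride and a bound alkene seemed to it near balance, slightly uphill. It judged the saddle point fairly late in geometry, with Pd2-H4 nearly formed and C4-H4 well stretched.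

The geometry of the calculation comes first. At the start C4-H4 is 1.23 Å, at the saddle point 1.61 Å. The guess for C4-H4 at the saddle point, 1.48 Å, was 0.13 Å too short. Pd2-H4 runs from 1.55 Å in the transition structure to 1.51 Å at the end. The guess for Pd2-H4 in the transition state, 1.62 Å, lay 0.07 Å too long. At the start Pd2-C4 is 2.27 Å, at the transition state 2.23 Å. At the transition state Pd2-C3 measures 2.13 Å; it is 2.01 Å at the start and 2.32 Å at the end. At the transition state C3-C4 measures 1.40 Å; it is 1.47 Å at the start and 1.36 Å at the end. Pd2-P6 goes from 2.41 Å at the start to 2.35 Å in the transition state and to 2.29 Å at the end. Pd2-Cl1 runs from 2.34 Å through 2.39 Å at the saddle to 2.43 Å. At the transition state the angle P6-Pd2-H4 is 86°, at the end 73°.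

OrbMol v2 approximates ωB97M-V/def2-TZVPD; a small network trained at that level on like steps corrected its electronic energies. The energies are taken at these same points. Numbers mean gas-phase electronic energy, counted from the starting minimum. The step has an activation barrier of 1.2 kcal/mol. One initial conformer underlies the barrier. The guess of 5.0 kcal/mol for the barrier ended up 3.8 kcal/mol too high. Counted from the start, the final form is 2.9 kcal/mol lower. For the end minus the start the forecast came to 2.0 kcal/mol, 4.9 kcal/mol too high. In one direction, forward or back, the barrier is near the error of the method. Electronic energies hold no zero-point energy, while a hydrogen moves in this step.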